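`C[CH:2]=[C:8]=O.O=[C:3]=[CH:4]C(F)(F)F`

The methyl group sits on C2 of the ketene `C[CH:2]=[C:8]=O`, and one hydrogen sits there as well; C2 is doubly bonded to C8, and C8 is doubly bonded to its oxygen atom. In the second molecule, `O=[C:3]=[CH:4]C(F)(F)F`, the trifluoromethyl group sits on C4, which also carries one hydrogen; C4 is doubly bonded to C3, and C3 is doubly bonded to its oxygen atom. This second molecule is a ketene as well. Each of the two therefore brings one end carbon that bears a group, C2 or C4, and one central carbon that bears only oxygen, C8 or C3. The three fluorine atoms stand on the carbon next to C4, not on C4 itself.

The reaction as drawn is `C[CH:2]=[C:8]=O.O=[C:3]=[CH:4]C(F)(F)F>>C[C@H:2]1[C:8](=O)[C@H:4](C(F)(F)F)[C:3]1=O`. The new bond C2-C3 forms between the methyl-bearing end carbon of one ketene and the central carbon of the other, and the new bond C8-C4 forms between the remaining central carbon and the end carbon that bears the trifluoromethyl group. C2-C8 drops to a single bond, and C4-C3 drops to a single bond. Every atom of the two ketenes appears in the product.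

The product `C[C@H:2]1[C:8](=O)[C@H:4](C(F)(F)F)[C:3]1=O` holds a four-membered ring of carbon atoms. Going round the ring, the atoms run C2, C8, C4, C3 and back to C2. C8 and C3 are its two carbonyl carbons and stand opposite each other, each still doubly bonded to its oxygen atom. C2 and C4 occupy the other two corners, also opposite each other. The methyl group ends up on C2 and the trifluoromethyl group on C4, and each of these ring carbons also keeps its hydrogen and is bonded to both carbonyl carbons. C2 and C4 are both stereocentres in the product as drawn.

For this reaction's class there is a card, counted over 40 reactions that we computed ourselves; as drawn, each is a [2+2] cycloaddition of two ketenes to a cyclobutane-1,3-dione, and each has a path that joins its two ends; all of them pair two ketenes with at most one group each. The level is ωB97M-V/def2-TZVP//B3LYP-D3(BJ)/def2-SVP in the gas phase, the energies are electronic, and a barrier counts from the separated molecules. On the card the middle eight tenths of the barriers run from 8.6 kcal/mol to 20.6 kcal/mol, around a median of 16.1 kcal/mol. As an estimate for a member left out, the median of the others has a mean absolute error of 4.3 kcal/mol; for 25% of the members it lies within two kcal/mol. The card's estimate for this reaction, made without it, comes to 16.5 kcal/mol. Its calculated barrier is 15.8 kcal/mol. That lies inside the span of the card's middle eight tenths. At 0.7 kcal/mol too high, the estimate's miss is smaller than the card's mean error of 4.3 kcal/mol. At the saddle point, C2-C3: between 1.70 Å and 1.91 Å in eight of ten of the card's reactions, 1.76 Å by the card's estimate, 1.66 Å in the calculation; C8-C4: between 2.57 Å and 2.84 Å in eight of ten of the card's reactions, 2.71 Å by the card's estimate, 2.55 Å in the calculation. By how far its bonds have changed, this is a central transition state.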